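`C/[C:3]([N:8]=[N+:6]=[N-:4])=[N:1]\c1cccc(C#N)c1`

Notes to self on this step. The bond to make is N1-N4, the only one marked as forming, and nothing is marked as breaking. The step as drawn: `C/[C:3]([N:8]=[N+:6]=[N-:4])=[N:1]\c1cccc(C#N)c1>>C[c:3]1[n:8][n:6][n:4][n:1]1-c1cccc(C#N)c1`.

As drawn, from left to right, this step is an azide-tetrazole ring closure.

Reading the left side. C3 carries a methyl group, a double bond to N1 and a single bond to N8. N1 carries the aryl ring with its cyano group. From N8 the chain runs on through N6 to N4: N8 is double-bonded to N6 and N6 to N4, with a formal plus on N6 and a formal minus on N4. N1 and N4 are unbonded here, and the atoms lying between them along the chain are C3, N8 and N6. Closing N1-N4 therefore ties the chain into a ring.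

Now the right side. The drawn ring has five members, one carbon and four nitrogens, with the methyl group on the carbon and the aryl ring on a nitrogen, and the drawn formal charges are gone.

Bookkeeping for what comes next: bond orders are Wiberg bond orders in the IAO basis and charges are IAO charges. Further bonds change in order alone. By the computed bond orders, C3-N8 goes up, while N1-C3 and N6-N4 go down. In the drawing, with the new ring read in its Kekulé form, N6-N4 is double on both sides, and N6-N8 drops from double to single.

What is open? How high is the climb to the transition state, where along the path does that transition state lie, how far has N1-N4 come at points on the way, and in how many stages do the bonds change?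

Now I walk the path from the reactant end. Unless something else is named, an energy here is an electronic energy at B3LYP-D3(BJ)/def2-SVP in the gas phase, and a barrier is counted from the minimum at the reactant end of the path. The thing to look at is the gap between N1 and N4, the two atoms of the new bond. 1% into the stretch of the path in which the bonds change, the electronic energy at B3LYP-D3(BJ)/def2-SVP in the gas phase stands at 11.3 kcal/mol above the minimum at the reactant end of the path; N1-N4 is 2.49 Å long (bond order 0.11).

Next, the top of the climb. Where does the transition state lie? The transition state lies at 35% of the stretch of the path in which the bonds change. Judged by how far the bond changes have come, the transition state is early.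

How high is it? The path has a barrier in electronic energy above the minimum at the reactant end of the path at B3LYP-D3(BJ)/def2-SVP in the gas phase that comes to 14.9 kcal/mol. Beside it stands a barrier in electronic energy above the minimum at the reactant end of the path at ωB97M-V/def2-TZVP//B3LYP-D3(BJ)/def2-SVP in the gas phase that comes to 15.6 kcal/mol.

Back to the new bond: at what point of the stretch is its change at the midpoint? N1-N4 is half changed at 58% of the stretch of the path in which the bonds change.

And how many stages are there? Along the path the bonds change in one stage.

Then I look at N1 and N4 once more, on the other side of the transition state. 97% into the stretch of the path in which the bonds change, the electronic energy at B3LYP-D3(BJ)/def2-SVP in the gas phase stands at 3.8 kcal/mol below the minimum at the reactant end of the path; N1-N4 is 1.44 Å long (bond order 1.09).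

At 97% of that stretch the path is not yet at its end: the energy there lies 6.0 kcal/mol above the minimum at the product end of the path.

The step has a reaction energy in electronic energy between the minima at the two ends of the path at B3LYP-D3(BJ)/def2-SVP in the gas phase that comes to -9.8 kcal/mol.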